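`C[C:5](=O)[O:9]/[CH:3]=[CH:2]\[C:8](c1ccccn1)=[O:6]>>C[C:5](=O)[O:6]/[C:8](c1ccccn1)=[CH:2]\[CH:3]=[O:9]`

`C[Si](C)(C)C[C:8](/[CH:2]=[CH:3]\[O:9][C:5](C)=O)=[O:6]>>C[Si](C)(C)C/[C:8](=[CH:2]/[CH:3]=[O:9])[O:6][C:5](C)=O`

As drawn, from left to right, either reaction is a 1,5-shift of an acyl group between the two oxygens of an enol ester of a 1,3-dicarbonyl compound.

The 2-pyridyl member and the (trimethylsilyl)methyl member share every reacting atom. Each reactant carries an acetyl group, with C5 as its carbonyl carbon, on O9. O9 is bonded to C3, C3 is joined to C2 by a double bond, and C2 is bonded to C8, a ketone carbon doubly bonded to O6. In one step O6-C5 forms and O9-C5 breaks, and the acetyl group passes from O9 to O6. In the drawn product C3-O9 rises to a double bond, C2-C3 drops to a single bond, C8-C2 rises to a double bond and O6-C8 drops to a single bond.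

The two members differ in one group, the one on C8. The 2-pyridyl member has a pyridine ring there, attached through the ring carbon next to the ring nitrogen; the (trimethylsilyl)methyl member has a methylene carbon bearing a trimethylsilyl group. C8 belongs to neither the bond that forms nor the bond that breaks, and it is directly bonded to O6, the atom that gains the acetyl group. Each product is an aldehyde at C3 and an enol ester at O6, with the group on C8 still in place.

No structure is optimised anew in the solvent model: the geometries are the gas-phase ones; no lower barrier is named where the two lie within 1.0 kcal/mol; all barriers here are electronic energies from one level, B3LYP-D3(BJ)/def2-SVP; the zero of both barriers is the reactant at its lowest located minimum.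

In the gas phase, the 2-pyridyl member has a barrier of 14.4 kcal/mol and the (trimethylsilyl)methyl member one of 12.6 kcal/mol: the (trimethylsilyl)methyl member has the lower barrier, by 1.8 kcal/mol.

The 2-pyridyl member comes to a barrier of 15.1 kcal/mol in a conductor-like polarizable continuum model of toluene, the (trimethylsilyl)methyl member to one of 12.6 kcal/mol: the (trimethylsilyl)methyl member has the lower barrier, by 2.5 kcal/mol.

With the change of medium the 2-pyridyl member's barrier moves by +0.7 kcal/mol and the (trimethylsilyl)methyl member's by 0.0 kcal/mol: the gap (the (trimethylsilyl)methyl member's barrier less the 2-pyridyl member's) goes from -1.8 kcal/mol to -2.5 kcal/mol and so moves by 0.7 kcal/mol.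

For the 311 pairs counted in this class, which 235 reactions make up, a gap moves by 0.2 kcal/mol in the median where a barrier moves by 0.3 kcal/mol (sizes alone), and by 0.5 kcal/mol or less in eight pairs of ten; among the 175 pairs with a called gap in the gas phase the order is the same in the conductor-like model of toluene for 158, the other way round for none and too close to call for 17; the count takes in this pair too.

If a further pair of this class is in question, what the gap is in the gas phase serves as the estimate in the conductor-like model of toluene, and eight of ten stay within 0.5 kcal/mol of that; a single barrier moves further, though by less than twice as much: 0.3 kcal/mol in the median against 0.2 kcal/mol; none of these numbers says how accurate the continuum model is.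

The gap of this pair moves by 0.7 kcal/mol, which lies beyond the 0.5 kcal/mol that covers eight cases of ten; the (trimethylsilyl)methyl member has the lower barrier in the gas phase and in the conductor-like model of toluene alike: the order holds.

How often such an estimate holds was counted on some computed cases of the class; for further cases it may hold less often.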